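In `CC(=O)[C:9]#[N+:2][O-:5].CC(=O)N(C)[CH:7]=[CH2:6]>>CC(=O)N(C)[C@@H:7]1[O:5][N:2]=[C:9](C(C)=O)[CH2:6]1` the bonds to be made are C9-C6 and O5-C7, no bond breaks outright, and the bonds drawn with a reduced order are C9-N2 and C6-C7. The step drawn here, read from left to right, is a 1,3-dipolar cycloaddition of a nitrile oxide to an alkene. The molecule `CC(=O)[C:9]#[N+:2][O-:5]` offers a chain of three reacting atoms, C9, N2 and O5: C9 is triply bonded to N2, N2 carries a formal positive charge, and O5 carries a formal negative charge. On its other side C9 bears an acetyl group, attached through the carbonyl carbon, and C9 holds no hydrogen. The molecule `[CH2:6]=[CH:7]N(C)C(C)=O` is an acetamide whose nitrogen bears a methyl group and a vinyl group. The two vinyl carbons are the reacting pair: C7 is bonded to the amide nitrogen and holds one hydrogen, while C6 is a methylene end with two hydrogens. As drawn, the carbon end of the three-atom chain joins the methylene end, C9 to C6, and the oxygen end joins the carbon that bears the amide nitrogen, O5 to C7. In the same step the triple bond C9-N2 becomes a double bond, and C6-C7 drops to a single bond. The product holds a new five-membered ring with one oxygen, one nitrogen and three carbons. In it C9 keeps the acetyl group, C6 is a ring methylene, and C7, now bonded to O5, keeps the amide nitrogen and one hydrogen as a stereocentre in the configuration drawn. The formal charges on N2 and O5 are absent from the product. The geometries come from B3LYP-D3(BJ)/def2-SVP; the barriers, electronic energies in the gas phase, count from the complex of the two partners. The two molecules first bind to a complex that lies 5.6 kcal/mol below them at M06-2X/def2-TZVP; from the separated molecules the saddle point stands at 7.5 kcal/mol: the barriers here count from the complex, where the climb starts. -0.8 kcal/mol: by so much this step's barrier moves from M06-2X/def2-TZVP, 13.1 kcal/mol, to ωB97M-V/def2-TZVP, 12.3 kcal/mol. Its class, 1,474 steps computed alike, has a median of -2.7 kcal/mol for that change, with eight of ten from -3.3 kcal/mol to -1.8 kcal/mol: this step lies over the upper end of that span. In eight of ten or more of these steps the class's median, added to the barrier at M06-2X/def2-TZVP, gave the barrier at ωB97M-V/def2-TZVP to within 0.9 kcal/mol: on a next step of the class computed alike allow for that much. This step's own sum, 10.4 kcal/mol, misses its barrier at ωB97M-V/def2-TZVP by 1.9 kcal/mol: more than the allowance; taken as it is, the barrier at M06-2X/def2-TZVP misses that at ωB97M-V/def2-TZVP by 0.8 kcal/mol; this step is itself among the 1,474 steps counted.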